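`C[C:2]#[N+:1][C-:9](C)[C:5](C)=[O:6]>>C[c:2]1[n:1][c:9](C)[c:5](C)[o:6]1`

`CC(C)[C-:9]([N+:1]#[C:2]C)[C:5](C)=[O:6]>>CC(C)[c:9]1[n:1][c:2](C)[o:6][c:5]1C`

The two reactions drawn here belong to one class: read from left to right, each is a ring closure of a C-acyl nitrile ylide to an oxazole.

In both reactions the same chain of atoms reacts: C2 carries a methyl group and is triple-bonded to N1, N1 is bonded to C9, and C9 is bonded to C5, a carbonyl carbon that carries a methyl group and is double-bonded to O6. N1 bears the formal positive charge and C9 the formal negative charge. In both, the one new bond is C2-O6, which joins the two ends of the chain, and no bond breaks. C5-O6 drops to a single bond, C9-C5 rises to a double bond, and C2-N1, triple in the reactant, is a double bond in the product. The formal charges are gone from the product. The one group that differs stands on C9: a methyl group in the methyl member, an isopropyl group in the isopropyl member. C9 is no end of C2-O6; it is an end of C9-C5, and its neighbours N1 and C5 are bonded to C2 and O6. The product ring has five atoms. The methyl member gives `C[c:2]1[n:1][c:9](C)[c:5](C)[o:6]1`, with methyl groups on C2, C5 and C9; the isopropyl member gives `C[c:2]1[n:1][c:9](C(C)C)[c:5](C)[o:6]1`, with methyl groups on C2 and C5 and the isopropyl group on C9.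

For either member a barrier is the height above the reactant at its lowest located minimum; every barrier below is an electronic energy in the gas phase; the geometries come from B3LYP-D3(BJ)/def2-SVP for both levels; two barriers that lie 1.0 kcal/mol or less apart count as too close to call. At B3LYP-D3(BJ)/def2-SVP the calculation gives 2.1 kcal/mol for the methyl member and 4.5 kcal/mol for the isopropyl member: the methyl member has the lower barrier, by 2.4 kcal/mol. The methyl member's barrier stands at 2.4 kcal/mol and the isopropyl member's at 4.6 kcal/mol at B3LYP-D3(BJ)/def2-TZVP: the methyl member has the lower barrier, by 2.2 kcal/mol. Set against B3LYP-D3(BJ)/def2-SVP, B3LYP-D3(BJ)/def2-TZVP moves the methyl member's barrier by +0.3 kcal/mol and the isopropyl member's by +0.1 kcal/mol; the isopropyl member's barrier less the methyl member's makes a gap of +2.4 kcal/mol before the change and of +2.2 kcal/mol after, a move of 0.2 kcal/mol. With 39 pairs of 40 reactions of this class counted, a barrier's move has a median size of 0.3 kcal/mol, a gap's move one of 0.2 kcal/mol, and eight of ten gaps move by no more than 0.5 kcal/mol; counted over the 22 pairs whose gap is called at B3LYP-D3(BJ)/def2-SVP: the same order at B3LYP-D3(BJ)/def2-TZVP in 21, the other order in none, too close to call in 1; this pair is one of those counted. If a further pair of this class is in question, the gap at B3LYP-D3(BJ)/def2-SVP carries over to B3LYP-D3(BJ)/def2-TZVP as it is, within 0.5 kcal/mol in eight cases of ten; against a gap's 0.2 kcal/mol, a barrier's own median move is 0.3 kcal/mol: more, but not twice as much; what is counted is what the change of level does to a pair's gap, not the error of either level. With 0.2 kcal/mol, the move of this pair's gap lies within the allowance of 0.5 kcal/mol; the order of the two holds, with the methyl member the lower at B3LYP-D3(BJ)/def2-SVP as at B3LYP-D3(BJ)/def2-TZVP.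

How often such an estimate holds was counted on some computed cases of the class; for further cases it may hold less often.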